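`COC(=O)[C@H]1[C@H](S(C)(=O)=O)[C@H:4]2[CH:5]=[N:1][C@@H:9]1[N:3]=[N:6]2`

A: The ester group stands on the ring carbon beside C9, and the methylsulfonyl group stands on the ring carbon beside C4: `COC(=O)[C@H]1[C@H](S(C)(=O)=O)[C@H:4]2[CH:5]=[N:1][C@@H:9]1[N:3]=[N:6]2>>COC(=O)[C@H]1[C@H](S(C)(=O)=O)[CH:4]=[CH:5][N:1]=[CH:9]1.[N:6]#[N:3]`.

B: What do C4 and C9 carry themselves?

A: One hydrogen each, and a bridge of N3 and N6 joins them. C4 also bonds to C5, C9 also bonds to N1, and C5 and N1 share a double bond.

B: Which bonds change?

A: C4-N6 and N3-C9 break, and N3 and N6 leave as dinitrogen. C4-C5 rises to a double bond, C9-N1 rises to a double bond, and N1-C5 drops to a single bond. As drawn, from left to right, this step is a retro-Diels-Alder loss of dinitrogen from the bicyclic adduct of an azine and an alkene.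

B: What would one expect from the structures alone?

A: The forecaster reasoned that dinitrogen would be the most favourable fragment to lose. It reasoned that the conjugated product would leave the bonds to the bridge weak. The forecaster expected the ester and sulfonyl groups to nudge the barrier down slightly. The forecaster judged that the barrier would be modestly low.

B: And the energy of the whole step?

A: A very stable triple bond should form, and the remaining ring should gain conjugation. The forecaster expected a strongly negative reaction energy.

B: How high is the climb, then?

A: First the terms: unless something else is named, an energy here is an electronic energy at ωB97M-V/def2-TZVP on geometries from B3LYP-D3(BJ)/def2-SVP in the gas phase, and a barrier is counted from the reactant at its lowest located minimum. The calculation arrives at an 11.6 kcal/mol barrier in electronic energy above the reactant at its lowest located minimum at ωB97M-V/def2-TZVP//B3LYP-D3(BJ)/def2-SVP in the gas phase. The blind forecast of 17.0 kcal/mol for the barrier in electronic energy above the reactant at its lowest located minimum at ωB97M-V/def2-TZVP//B3LYP-D3(BJ)/def2-SVP in the gas phase lies 5.4 kcal/mol over the calculated value.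

B: What happens to that number once vibrations enter?

A: Next comes a 9.5 kcal/mol barrier in electronic energy with zero-point energy above the reactant at its lowest located minimum at ωB97M-V/def2-TZVP//B3LYP-D3(BJ)/def2-SVP in the gas phase, and then a 9.8 kcal/mol barrier in enthalpy above the reactant at its lowest located minimum at ωB97M-V/def2-TZVP//B3LYP-D3(BJ)/def2-SVP in the gas phase.

B: And free energy?

A: The harmonic treatment yields a 9.1 kcal/mol barrier in free energy (harmonic, 1 M) above the reactant at its lowest located minimum at ωB97M-V/def2-TZVP//B3LYP-D3(BJ)/def2-SVP in the gas phase.

B: What does the treatment of low modes after Grimme do?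

A: It places each vibration's entropy between that of a harmonic oscillator and that of a free rotor, the softer the vibration, the closer to the rotor, while zero-point energy and enthalpy stay harmonic. It yields a 9.3 kcal/mol barrier in free energy (low modes after Grimme, 1 M) above the reactant at its lowest located minimum at ωB97M-V/def2-TZVP//B3LYP-D3(BJ)/def2-SVP in the gas phase.

B: What do other levels give on the same geometries?

A: The barrier in electronic energy above the reactant at its lowest located minimum in the gas phase, always with the saddle point and the minima on both sides as optimised at B3LYP-D3(BJ)/def2-SVP, comes to 7.1 kcal/mol at B3LYP-D3(BJ)/def2-SVP, 7.2 kcal/mol at B3LYP-D3(BJ)/6-31G(d), 10.1 kcal/mol at M06-2X/6-311+G(d,p) and 11.6 kcal/mol at ωB97M-V/def2-TZVP.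

B: And a continuum model?

A: Going from the gas phase to the SMD (solvation model based on density) continuum model of acetonitrile at B3LYP-D3(BJ)/def2-SVP, in electronic energy, raises the barrier, counted from the reactant at its lowest located minimum, by 2.0 kcal/mol.

B: Where does the step lead?

A: The path ends with a reaction energy of -37.4 kcal/mol in electronic energy between the minima at the two ends of the path at ωB97M-V/def2-TZVP//B3LYP-D3(BJ)/def2-SVP in the gas phase. The blind forecast of -50.0 kcal/mol for the reaction energy in electronic energy between the separate, relaxed molecules of the two sides at ωB97M-V/def2-TZVP//B3LYP-D3(BJ)/def2-SVP in the gas phase lies 15.5 kcal/mol under the calculated value.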